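How high is the barrier of the step `CO[C@H:3]([CH:9]=[CH2:4])[C@H:5](OC)[CH:7]=[CH2:1]>>CO/[CH:3]=[CH:9]/[CH2:4][CH2:1]/[CH:7]=[CH:5]/OC` at each level of theory available for it, and how far do those values lie from the one at the level where the geometry was found?

As drawn, C4-C1 forms and C3-C5 breaks. In the reactant, C3 and C5 each carry a methoxy group and a carbon-carbon double bond: C9-C4 on C3 and C7-C1 on C5. The six carbons thus make an open chain running from C4 through C9, C3, C5 and C7 to C1. Once the central bond is gone and the two ends are joined, C9-C3 rises to a double bond and C5-C7 rises to a double bond, while C4-C9 drops to a single bond and C7-C1 drops to a single bond. Each methoxy group stays on its carbon and now sits at one end of the chain, on a double bond. The step drawn here, read from left to right, is a Cope rearrangement.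

The saddle point and the minima on both sides were optimised at B3LYP-D3(BJ)/def2-SVP, and every other level is a single point on those geometries. At the saddle point, the reacting atoms form a ring of six atoms in a chair shape. What barrier does each level give, and what reaction energy?

Unless something else is named, barriers are counted from the reactant at its lowest located minimum and given in electronic energy, in the gas phase, at B3LYP-D3(BJ)/def2-SVP. The geometry's own level gives a 29.9 kcal/mol barrier at B3LYP-D3(BJ)/def2-SVP in the gas phase, in electronic energy, above the reactant at its lowest located minimum. The first single point brings a 30.2 kcal/mol barrier at B3LYP-D3(BJ)/6-31G(d)//B3LYP-D3(BJ)/def2-SVP in the gas phase, in electronic energy, above the reactant at its lowest located minimum. The second yields a 35.7 kcal/mol barrier at M06-2X/def2-TZVP//B3LYP-D3(BJ)/def2-SVP in the gas phase, in electronic energy, above the reactant at its lowest located minimum. The third comes to a 37.1 kcal/mol barrier at ωB97X-D/def2-TZVP//B3LYP-D3(BJ)/def2-SVP in the gas phase, in electronic energy, above the reactant at its lowest located minimum.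

Now the energy of the product against the reactant. The geometry's own level gives a -10.9 kcal/mol reaction energy at B3LYP-D3(BJ)/def2-SVP in the gas phase, in electronic energy, between the reactant and the product, each at its lowest located minimum. The first single point brings a -10.5 kcal/mol reaction energy at B3LYP-D3(BJ)/6-31G(d)//B3LYP-D3(BJ)/def2-SVP in the gas phase, in electronic energy, between the reactant and the product, each at its lowest located minimum. The second yields a -9.5 kcal/mol reaction energy at M06-2X/def2-TZVP//B3LYP-D3(BJ)/def2-SVP in the gas phase, in electronic energy, between the reactant and the product, each at its lowest located minimum. The third comes to a -10.7 kcal/mol reaction energy at ωB97X-D/def2-TZVP//B3LYP-D3(BJ)/def2-SVP in the gas phase, in electronic energy, between the reactant and the product, each at its lowest located minimum.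

What separates each barrier from the one at the geometry's own level? Taking the single points in the same order, going from B3LYP-D3(BJ)/def2-SVP to B3LYP-D3(BJ)/6-31G(d)//B3LYP-D3(BJ)/def2-SVP, in electronic energy in the gas phase, moves the barrier, counted from the reactant at its lowest located minimum, by 0.3 kcal/mol: the two values count as about the same. Next, going from B3LYP-D3(BJ)/def2-SVP to M06-2X/def2-TZVP//B3LYP-D3(BJ)/def2-SVP, in electronic energy in the gas phase, raises the barrier, counted from the reactant at its lowest located minimum, by 5.8 kcal/mol. Finally, going from B3LYP-D3(BJ)/def2-SVP to ωB97X-D/def2-TZVP//B3LYP-D3(BJ)/def2-SVP, in electronic energy in the gas phase, raises the barrier, counted from the reactant at its lowest located minimum, by 7.2 kcal/mol.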